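Question: how high is the barrier for opening the three-membered ring of `C1=[N:5][C@H:7]2[CH2:6][C@H:2]2CO1`, and by how much does that number move when the level of theory is changed?

The bonds change in a ring of three atoms, C2, C6 and C7, and these same reacting atoms form a ring of three atoms at the saddle point. With labels the reactant is `C1=[N:5][C@H:7]2[CH2:6][C@H:2]2CO1`. C7 carries N5 and is bonded to both C6 and C2. In the product `C(OC[CH:2]=[CH2:6])=[N+:5]=[CH-:7]` C7 has left both carbon partners: C6-C7 breaks and C2-C7 breaks. What remains of the small ring is C6-C2, which rises to a double bond and becomes the terminal alkene of an open chain. C7 stays on N5 alone and N5-C7 rises to a double bond. As drawn, N5 now bears a positive and C7 a negative formal charge, while the reactant has no formal charges. The product as drawn is an open chain with no ring left. The whole step is `C1=[N:5][C@H:7]2[CH2:6][C@H:2]2CO1>>C(OC[CH:2]=[CH2:6])=[N+:5]=[CH-:7]`.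

The geometries of the saddle point and of the minima on both sides were found at B3LYP-D3(BJ)/def2-SVP; each other level is a single point on them. Two questions are open. How high is the climb at each level? How far does each of the other levels move it?

For the convention, energies are given in electronic energy at B3LYP-D3(BJ)/def2-SVP in the gas phase, unless something else is named, and a barrier is counted from the minimum at the reactant end of the path. For the climb, the calculation gives that on the geometries optimised at B3LYP-D3(BJ)/def2-SVP, the saddle point's and those of the minima on both sides, the barrier in electronic energy above the minimum at the reactant end of the path in the gas phase comes to 66.7 kcal/mol at M06-2X/def2-TZVP, 65.8 kcal/mol at ωB97M-V/def2-TZVP and 59.6 kcal/mol at B3LYP-D3(BJ)/def2-SVP.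

Next come the reaction energies, starting with the geometry's own level, where the calculation gives a reaction energy of 50.7 kcal/mol in electronic energy between the minima at the two ends of the path at B3LYP-D3(BJ)/def2-SVP in the gas phase. The second functional yields a reaction energy of 56.3 kcal/mol in electronic energy between the minima at the two ends of the path at M06-2X/def2-TZVP//B3LYP-D3(BJ)/def2-SVP in the gas phase. The third yields a reaction energy of 56.2 kcal/mol in electronic energy between the minima at the two ends of the path at ωB97M-V/def2-TZVP//B3LYP-D3(BJ)/def2-SVP in the gas phase.

Now the shifts of the barrier against the geometry's own level. According to the calculation, going from B3LYP-D3(BJ)/def2-SVP to M06-2X/def2-TZVP//B3LYP-D3(BJ)/def2-SVP, in electronic energy in the gas phase, raises the barrier, counted from the minimum at the reactant end of the path, by 7.1 kcal/mol. Likewise, going from B3LYP-D3(BJ)/def2-SVP to ωB97M-V/def2-TZVP//B3LYP-D3(BJ)/def2-SVP, in electronic energy in the gas phase, raises the barrier, counted from the minimum at the reactant end of the path, by 6.2 kcal/mol.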